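In the reactant `[CH:5]#[C:6][C@@H:4](CCC)[O:8][S:9]C`, C4 carries a propyl chain, one hydrogen, the alkyne carbon C6 and the oxygen O8. The alkyne ends at C5, a terminal carbon with its own hydrogen, and O8 is joined to S9, which bears a methyl group. The product `CCC[CH:4]=[C:6]=[CH:5][S@@:9](C)=[O:8]` is an allene with sulfur on C5 and oxygen on sulfur. C5-S9 forms and C4-O8 breaks. The triple bond C5-C6 becomes a double bond, C6-C4 rises to a double bond, and O8-S9 gains double-bond character. At the transition state, the reacting atoms C5, C6, C4, O8 and S9 form a ring of five atoms.

The forecaster expected a shift of this kind to run readily. The linear alkyne should present C5 to sulfur with ease. The propyl and methyl groups should leave the tight cycle unhindered, and the barrier should be low. The forecaster reasoned that a weak sulfur-oxygen single bond and a carbon-oxygen single bond are traded for a strong sulfinyl bond and a carbon-sulfur bond. It judged the cost of turning the alkyne into an allene to be small next to that gain. The reaction should therefore be clearly downhill.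

Energies now need a convention: what follows is electronic energy at ωB97M-V/def2-TZVP on geometries from B3LYP-D3(BJ)/def2-SVP in the gas phase wherever nothing else is named, with each barrier counted from the reactant at its lowest located minimum. For the five-atom saddle point the calculation gives a barrier of 23.7 kcal/mol in electronic energy above the reactant at its lowest located minimum at ωB97M-V/def2-TZVP//B3LYP-D3(BJ)/def2-SVP in the gas phase. As for the climb itself, the blind forecast of 14.0 kcal/mol for the barrier in electronic energy above the reactant at its lowest located minimum at ωB97M-V/def2-TZVP//B3LYP-D3(BJ)/def2-SVP in the gas phase was 9.7 kcal/mol too low. The balance of the whole step is a -3.2 kcal/mol reaction energy in electronic energy between the separate, relaxed molecules of the two sides at ωB97M-V/def2-TZVP//B3LYP-D3(BJ)/def2-SVP in the gas phase. The blind forecast of -16.0 kcal/mol for the reaction energy in electronic energy between the separate, relaxed molecules of the two sides at ωB97M-V/def2-TZVP//B3LYP-D3(BJ)/def2-SVP in the gas phase was 12.8 kcal/mol too low.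

One saddle point can be quoted in several kinds of energy. Zero-point energy comes in next, at a barrier of 22.5 kcal/mol in electronic energy with zero-point energy above the reactant at its lowest located minimum at ωB97M-V/def2-TZVP//B3LYP-D3(BJ)/def2-SVP in the gas phase. Going from electronic energy to electronic energy with zero-point energy at B3LYP-D3(BJ)/def2-SVP in the gas phase lowers the barrier, counted from the reactant at its lowest located minimum, by 1.2 kcal/mol. The enthalpy of activation is the heat content of the saddle point minus that of the reactant, which counts vibrational, rotational and translational energy and the pressure-volume term on top of the electronic energy. Here the figure is a barrier of 22.1 kcal/mol in enthalpy above the reactant at its lowest located minimum at ωB97M-V/def2-TZVP//B3LYP-D3(BJ)/def2-SVP in the gas phase. Going from electronic energy to enthalpy at B3LYP-D3(BJ)/def2-SVP in the gas phase lowers the barrier, counted from the reactant at its lowest located minimum, by 1.6 kcal/mol. Free energy is the next kind, with a barrier of 23.7 kcal/mol in free energy (harmonic, 1 atm) above the reactant at its lowest located minimum at ωB97M-V/def2-TZVP//B3LYP-D3(BJ)/def2-SVP in the gas phase. Going from electronic energy to free energy (harmonic, 1 atm) at B3LYP-D3(BJ)/def2-SVP in the gas phase moves the barrier, counted from the reactant at its lowest located minimum, by 0.1 kcal/mol, which counts as about the same. The treatment of the low modes then gives a barrier of 23.2 kcal/mol in free energy (low modes after Grimme, 1 atm) above the reactant at its lowest located minimum at ωB97M-V/def2-TZVP//B3LYP-D3(BJ)/def2-SVP in the gas phase. The standard state comes last, with a barrier of 23.7 kcal/mol in free energy (harmonic, 1 M) above the reactant at its lowest located minimum at ωB97M-V/def2-TZVP//B3LYP-D3(BJ)/def2-SVP in the gas phase and a barrier of 23.2 kcal/mol in free energy (low modes after Grimme, 1 M) above the reactant at its lowest located minimum at ωB97M-V/def2-TZVP//B3LYP-D3(BJ)/def2-SVP in the gas phase.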